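`O=[CH:4][OH:7].N[CH:3]=[O:2]`

Six atoms make up the ring in which the bonds change at the saddle point: C3, O2, H7, O7, C4 and H4. The reactants are formic acid, `O=[CH:4][OH:7]`, and formamide, `N[CH:3]=[O:2]`. In the acid, C4 carries H4, and O7 carries H7. In the amide, C3 is joined to O2 by a double bond. Two bonds break, H4-C4 and O7-H7. Two bonds form, C3-H4 and O2-H7. H4 passes from C4 to C3, and H7 passes from O7 to O2, in the same step. C4-O7 rises to a double bond, and C3-O2 drops to a single bond. The acid ends as `O=C=O`, the amide as `NCO`.

The saddle point and the minima on both sides were optimised at B3LYP-D3(BJ)/def2-SVP in gas phase; each other level is a single point on those geometries. How high is the barrier at the geometry's own level? What do the other levels give for this saddle point? And how large is each shift?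

For the energies, barriers are counted from the separated molecules; unless something else is named they are given in electronic energy, in the gas phase, at B3LYP-D3(BJ)/def2-SVP. The step has a barrier in electronic energy above the separated molecules at B3LYP-D3(BJ)/def2-SVP in the gas phase that comes to 25.6 kcal/mol. Next comes the level that keeps the basis set and drops the dispersion term. On the same geometries, it gives a barrier in electronic energy above the separated molecules at B3LYP/def2-SVP//B3LYP-D3(BJ)/def2-SVP in the gas phase that comes to 28.7 kcal/mol. The third level differs from these two in both functional and basis set. Its single point gives a barrier in electronic energy above the separated molecules at ωB97M-V/def2-TZVP//B3LYP-D3(BJ)/def2-SVP in the gas phase that comes to 35.2 kcal/mol.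

Now the two sides of the reaction, taken in the same order of levels. The geometry's own level gives a reaction energy of -3.2 kcal/mol in electronic energy between the separate, relaxed molecules of the two sides at B3LYP-D3(BJ)/def2-SVP in the gas phase. The second level gives a reaction energy of -3.0 kcal/mol in electronic energy between the separate, relaxed molecules of the two sides at B3LYP/def2-SVP//B3LYP-D3(BJ)/def2-SVP in the gas phase. The third gives a reaction energy of -5.9 kcal/mol in electronic energy between the separate, relaxed molecules of the two sides at ωB97M-V/def2-TZVP//B3LYP-D3(BJ)/def2-SVP in the gas phase.

What remains is the size of the shifts in the barrier. What does the dispersion term contribute? At B3LYP-D3(BJ)/def2-SVP, in electronic energy, the D3(BJ) dispersion term lowers the barrier, counted from the separated molecules, by 3.1 kcal/mol. And what separates the geometry's own level from the third? In electronic energy in the gas phase, the change from B3LYP-D3(BJ)/def2-SVP to ωB97M-V/def2-TZVP//B3LYP-D3(BJ)/def2-SVP raises the barrier, counted from the separated molecules, by 9.6 kcal/mol.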